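Start with what hangs on the reacting atoms. The azide `Fc1cccc([N:5]=[N+:1]=[N-:9])c1` has three nitrogens in a row: N5 carries the aryl ring, with a fluorine in the meta position, N1 stands in the middle, and N9 at the end carries nothing at all. The alkene `CO[CH:3]=[CH2:7]` has a methoxy group on C3 and two hydrogens on C7, a plain methylene end.

Put the two side by side and there are two ways to line them up. Each end of the azide must find one end of the alkene, and each product is a five-membered ring of three nitrogens and two carbons. One way is the substituted carbon at terminal nitrogen path, `Fc1cccc([N:5]=[N+:1]=[N-:9])c1.CO[CH:3]=[CH2:7]>>CO[C@H:3]1[N:9]=[N:1][N:5](c2cccc(F)c2)[CH2:7]1`, where N5-C7 and N9-C3 are the two new bonds. The other way is the substituted carbon at substituted nitrogen path, `Fc1cccc([N:5]=[N+:1]=[N-:9])c1.CO[CH:3]=[CH2:7]>>CO[C@@H:3]1[N:5](c2cccc(F)c2)[N:1]=[N:9][CH2:7]1`, where N5-C3 and N9-C7 are the two new bonds. In the drawn products of both, the alkene bond C3-C7 drops to a single bond and N5-N1 drops to a single bond. Neither path breaks a bond outright, and the aryl ring stays on N5 throughout. What differs is the neighbour of C3 in the ring: the unsubstituted N9 on one path, the aryl-bearing N5 on the other.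

The forecaster reasoned that the methoxy group would push electron density onto C7, and that C3 would be left able to carry positive charge. It reasoned that the filled alkene orbital meeting the empty azide orbital would control the pairing. The forecaster expected the largest lobe of that empty orbital on N9, and it expected the largest filled-orbital coefficient on C7. A bond from N9 to C7 should therefore join the two big ends, and positive charge on C3 should draw help from the oxygen lone pair. The other pairing would keep those ends apart and would put the positive charge on C7, with no donor there to help. The forecaster expected that the substituted carbon at substituted nitrogen path would have the lower barrier. It also guessed a figure for the gap between the two barriers.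

Unless something else is named, barriers are counted from the separated molecules and given in electronic energy, in the gas phase, at ωB97M-V/def2-TZVP//B3LYP-D3(BJ)/def2-SVP. On the two barriers, the blind forecast that the substituted carbon at substituted nitrogen path would have the lower barrier holds: the barrier in electronic energy above the separated molecules at ωB97M-V/def2-TZVP//B3LYP-D3(BJ)/def2-SVP in the gas phase on the substituted carbon at terminal nitrogen path, 23.7 kcal/mol, is higher than that on the substituted carbon at substituted nitrogen path, 19.4 kcal/mol. The blind forecast of 4.0 kcal/mol for the gap by which the substituted carbon at substituted nitrogen path would lie below the other, both barriers taken in electronic energy above the separated molecules at ωB97M-V/def2-TZVP//B3LYP-D3(BJ)/def2-SVP in the gas phase, came out 0.3 kcal/mol too small, which counts as a hit.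

What do the two transition states look like? The bond orders are of Wiberg's kind, in the IAO basis, at B3LYP-D3(BJ)/def2-SVP. The reacting atoms form a ring of five atoms at each transition state. Starting with the path that puts C3 on N9, the optimised structure shows 2.12 Å for N5-C7 and 2.16 Å for N9-C3 at the transition state of the substituted carbon at terminal nitrogen path. N5-C7 has covered 35% of the way to its product bond order, and N9-C3 has covered 36% of the way to its product bond order. The path that puts C3 on N5 has 2.27 Å for N5-C3 and 2.05 Å for N9-C7 at the transition state of the substituted carbon at substituted nitrogen path. N5-C3 has covered 25% of the way to its product bond order, and N9-C7 has covered 43% of the way to its product bond order.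

With both transition states on the table, the substituted carbon at substituted nitrogen path is favoured over the substituted carbon at terminal nitrogen path, of the paths computed. In figures, the barrier in electronic energy above the separated molecules at ωB97M-V/def2-TZVP//B3LYP-D3(BJ)/def2-SVP in the gas phase of the substituted carbon at terminal nitrogen path lies 4.3 kcal/mol above that of the substituted carbon at substituted nitrogen path.

What sets the two saddle points apart? On the making of the new bonds, at the transition state of the substituted carbon at substituted nitrogen path, N9-C7 is further along than N5-C3. And how far along the path do they stand? The transition state is early in both paths. The products differ too: the reaction energy in electronic energy between the separate, relaxed molecules of the two sides at ωB97M-V/def2-TZVP//B3LYP-D3(BJ)/def2-SVP in the gas phase on the substituted carbon at terminal nitrogen path, -29.4 kcal/mol, is higher than that on the substituted carbon at substituted nitrogen path, -31.9 kcal/mol. For the level that built the geometries, the barrier in electronic energy above the separated molecules at B3LYP-D3(BJ)/def2-SVP in the gas phase on the substituted carbon at terminal nitrogen path, 17.3 kcal/mol, is higher than that on the substituted carbon at substituted nitrogen path, 12.3 kcal/mol.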